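`O=C(C(F)(F)F)[C:3]1=C[CH:10]=[CH:12][CH2:6][CH2:8]1.N#C/[CH:1]=[CH:7]/C#N`

A trifluoroacetyl group sits on C3, next to the reacting carbon C8, and one cyano group sits on each of the reacting carbons C1 and C7, in the reaction `O=C(C(F)(F)F)[C:3]1=C[CH:10]=[CH:12][CH2:6][CH2:8]1.N#C/[CH:1]=[CH:7]/C#N>>O=C(C(F)(F)F)[c:3]1c[cH:10][cH:12][cH:6][cH:8]1.N#C[CH2:1][CH2:7]C#N`. The step drawn here, read from left to right, is a transfer of two hydrogens from a dihydroarene to an alkene, drawn as one step.

What is each molecule? The cyclic partner `O=C([C:3]1=C[CH:10]=[CH:12][CH2:6][CH2:8]1)C(F)(F)F` has a six-membered carbon ring with two ring double bonds, one from C3 to an unlabelled ring carbon and one between C10 and C12. C6 and C8 are the ring's two methylene carbons, and they are bonded to each other. C6 bears H6, C8 bears H8, and each carries one further hydrogen that stays in place. C6 is also bonded to C12, and C8 to C3. The open-chain partner `N#C/[CH:1]=[CH:7]/C#N` has a double bond between C1 and C7. Each of these carbons bears one hydrogen and one cyano group, and the two cyano groups are drawn trans.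

Which bonds to hydrogen change? Two bonds break, H6-C6 and C8-H8. Two bonds form, H6-C1 and H8-C7. H6 passes from C6 to C1 and H8 passes from C8 to C7, in the same step.

Which bonds between carbons change? C1-C7 drops to a single bond. In the ring, C6-C8, C6-C12 and C8-C3 gain double-bond character, and C10-C12 goes from a drawn double bond to a bond of a benzene ring.

What is new in the products? The ring of `O=C([c:3]1c[cH:10][cH:12][cH:6][cH:8]1)C(F)(F)F` is a benzene ring that keeps the trifluoroacetyl group on C3, and C6 and C8 now bear one hydrogen each. In `N#C[CH2:1][CH2:7]C#N`, C1 and C7 now bear two hydrogens and a cyano group each.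

Both barriers are electronic energies in the gas phase, counted from the separated molecules, on geometries from B3LYP-D3(BJ)/def2-SVP. +0.9 kcal/mol: by so much this step's barrier moves from M06-2X/def2-TZVP, 30.7 kcal/mol, to ωB97M-V/def2-TZVP, 31.6 kcal/mol. For that change the class's median is +1.3 kcal/mol over 33 steps computed alike; eight of ten lie between +0.9 kcal/mol and +1.7 kcal/mol; this step lies at the lower edge of that span. For a next step of this class computed alike: add the class's median to the barrier at M06-2X/def2-TZVP and allow for 0.4 kcal/mol: in eight of ten or more of these steps the sum lay that near the barrier at ωB97M-V/def2-TZVP. This step's own sum, 32.0 kcal/mol, misses its barrier at ωB97M-V/def2-TZVP by 0.4 kcal/mol: within the allowance; without the median added the miss is 0.9 kcal/mol; this step is itself among the 33 steps counted.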